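`[H]/[N:6]=[C:2](/C(=C)C)[CH2:14][C:13](=O)[NH2:10]>>C=C(C)[C:2]([NH2:6])=[CH2:14].O=[C:13]=[NH:10]` is the first reaction and `C[NH:1][C@H:12](N)[CH2:5][CH:9]=O>>N[CH:12]=[CH2:5].C[NH:1][CH:9]=O` is the second reaction. Do the barriers of the amide that splits into an aminodiene and isocyanic acid and of the amino aldehyde that splits into vinylamine and a formamide lie close together at both ends of the series, from electronic energy to free energy?

Start with the first reaction, and walk along the reactant. It is an open chain with a branch, nine heavy atoms in all: six carbons, two nitrogens, one oxygen, and no ring. At one end sits an imine: N6 carries one hydrogen and is double-bonded to C2. C2 bears an isopropenyl group, which is a carbon holding a methyl group and a terminal methylene, and it also bears the methylene carbon C14. C14 links C2 to the carbonyl carbon C13. C13 carries the carbonyl oxygen and N10, and these atoms make up a primary amide group. N10 has two hydrogens, and one of them is named H10. The reactant thus holds an imine and an amide on the two sides of one methylene, with a carbon-carbon double bond in the branch on the imine carbon.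

Now the changes, read off both sides of the arrow. N6-H10 forms. N10-H10 breaks, so H10 moves from the amide nitrogen to the imine nitrogen. C14-C13 breaks, and the chain comes apart there into two fragments. Three bonds change order: C13-N10 rises to a double bond, C14-C2 rises to a double bond, and C2-N6 drops to a single bond. N6, C2, C14, C13, N10 and H10 are the reacting atoms, and at the transition state they form a ring of six atoms.

At the end, two new molecules stand on the right. The fragment with C13 and N10 is isocyanic acid: C13 is double-bonded to the oxygen and to N10, and N10 keeps one hydrogen. The other fragment holds C2, C14 and N6. C2 now bears an amino group and a terminal methylene, C14, beside the isopropenyl group, which comes through untouched. That makes a diene with an amino group on one inner carbon and a methyl group on the other.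

Turn to the second reaction, and a fresh set of labels. Its reactant is an open chain too, with seven heavy atoms: four carbons, two nitrogens, one oxygen, and no ring. C12 is the stereocentre of the drawing: it carries one hydrogen, an amino group, the nitrogen N1 and the methylene carbon C5. N1 bears a methyl group and one hydrogen. C5 links C12 to C9, the aldehyde carbon, which holds its oxygen and its hydrogen. The reactant thus has a carbon with two nitrogens at one end and an aldehyde at the other, with one methylene between them.

N1-C9 forms. C12-N1 breaks and C5-C9 breaks. C12-C5 rises to a double bond. N1 thus swaps partners: it leaves C12, ends on C9, and keeps its methyl group and its hydrogen. N1, C12, C5 and C9 are the reacting atoms, and at the transition state they form a ring of four atoms. On the right stand two molecules. C12 and C5 make vinylamine, with the amino group still on C12, and the stereocentre is gone. C9 and N1 make a formamide with a methyl group on its nitrogen, and C9 has turned from an aldehyde carbon into an amide carbon that still holds its hydrogen.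

Now the two drawings next to each other. In each, one bond forms and two break. In each, a methylene carbon stands between the two functional ends of the reactant, the carbon-carbon bond from that methylene to the carbonyl carbon breaks, and the methylene ends up double-bonded to its other neighbour. In the first reaction the atom that travels is a hydrogen, in the second reaction a whole methylamino group travels. The ring of reacting atoms has six members in the first reaction and four in the second reaction. The carbonyl group starts as an amide and ends in isocyanic acid in the first reaction; it starts as an aldehyde and ends in a formamide in the second reaction.

Reading the two lists of changing bonds once more, one or more of the bonds that form or break in the first reaction end at a hydrogen atom, in the second reaction none does; both start from one molecule and end as more than one; the two are paired because their electronic barriers lie within 5.0 kcal/mol, their heavy atoms within three, they share no molecule and are not of one class.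

Each barrier is counted from the minimum at the reactant end of the path; all stand at ωB97M-V/def2-TZVP on geometries from B3LYP-D3(BJ)/def2-SVP in the gas phase. Zero-point and thermal terms come from a frequency calculation at B3LYP-D3(BJ)/def2-SVP, at 298.15 K.

For the first reaction, in kcal/mol: 47.3 in electronic energy, 44.2 with zero-point energy, 43.8 as an enthalpy, 45.3 as a free energy (harmonic, 1 atm), 44.8 as a free energy (low modes after Grimme, 1 M).

For the second reaction, in kcal/mol: 46.4 in electronic energy, 45.1 with zero-point energy, 44.6 as an enthalpy, 45.9 as a free energy (harmonic, 1 atm), 45.7 as a free energy (low modes after Grimme, 1 M).

From 1 atm to 1 M neither free-energy barrier moves: in each reaction one species becomes one saddle point. Apart from the standard state, the last step moves the first reaction's barrier by -0.5 and the second's by -0.2 kcal/mol: the low modes' treatment after Grimme.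

The two barriers lie within 1.0 kcal/mol of each other at both ends of the series, in electronic energy and in free energy (low modes after Grimme, 1 M). Zero-point energy gives -1.8, the step to enthalpy +0.1, the step to free energy +0.2 and the last step -0.3 kcal/mol to the first reaction's barrier less the second's: in sum -1.8 kcal/mol, from +0.9 kcal/mol in electronic energy to -0.9 kcal/mol in free energy (low modes after Grimme, 1 M); a plus raises the first reaction's barrier against the second's. Of the four steps zero-point energy moves the gap most; among pairs of this kind (a hydrogen at the changing bonds in one reaction alone; both from one molecule to more than one) drawn as this one is, computed alike, in which one step leads at all, it is that step in 81 of every 100. With zero-point energy the first reaction's barrier changes by -3.1 and the second reaction's by -1.3 kcal/mol: the lower step, by 1.8 kcal/mol, is the first reaction's.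

N10-H10 sits in the primary amide group at the end of the chain, on the nitrogen bonded to C13. Above 2,500 cm-1 the first reaction has ten modes in the reactant and nine at the saddle point, the second ten and ten; in both the first count equals the number of bonds to hydrogen atoms; N10-H10, the one bond to hydrogen that breaks in the first reaction, stands beside one such mode that is missing at its saddle point; the second reaction has no bond to hydrogen that breaks and keeps every such mode. Stretches of the bonds to hydrogen on one side, everything else on the other: of the two zero-point steps the modes above 2,500 cm-1 give -5.0 in the first reaction and +0.5 kcal/mol in the second, 5.5 kcal/mol apart, the lower in the first reaction; all other modes together give +1.9 in the first and -1.8 kcal/mol in the second. The amide and the amino aldehyde make up one pair: in this pair, as in 82 of 100 of its kind, the lower zero-point step is that of the reaction with a hydrogen among the atoms whose bonds form or break; here every pair of the kind is counted, whichever step leads, and only the two zero-point steps are compared. The modes above 2,500 cm-1 are the stretches of the bonds to hydrogen; in the first reaction the hydrogen whose bond breaks has no such stretch at the saddle point, and that stretch's zero-point energy comes off the barrier; of the 5.5 kcal/mol that the modes above 2,500 cm-1 put between the two zero-point steps, all other modes together take back 3.7 kcal/mol.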